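Which bonds change, and what sits at the reacting atoms, in `CC(C)(C1CC1)[C:6]#[CH:3].C[S:9][OH:7]>>CC(C)(C1CC1)/[CH:6]=[CH:3]/[S@@:9](C)=[O:7]`?

C6-H7 and C3-S9 must be made and O7-H7 must be broken: H7 passes from O7 to C6, and S9 joins C3. As drawn, from left to right, this step is a syn addition of a sulfenic acid to an alkyne over five centres, giving the vinyl sulfoxide. The alkyne `[CH:3]#[C:6]C(C)(C)C1CC1` is terminal. C3 carries one hydrogen, and C6 is bonded to a carbon bearing two methyl groups and a cyclopropyl ring of three carbons. The sulfenic acid `C[S:9][OH:7]` has S9 bonded to a methyl group and to O7, and O7 carries H7. C6-C3 is a triple bond in the alkyne and is drawn as a double bond in the product `C[S@@:9](=[O:7])/[CH:3]=[CH:6]/C(C)(C)C1CC1`. The sulfur-oxygen bond is drawn single in the acid and double in the sulfoxide. In the product, S9 carries the methyl group, O7 and C3, and it is drawn with one defined configuration. S9 and the carbon bearing the two methyl groups are drawn on opposite sides of the new alkene, with the former H7 on C6.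

As its zero a barrier has the separated molecules; one level serves throughout, B3LYP-D3(BJ)/def2-SVP, and the energies are electronic; every structure stays as optimised in the gas phase; a solvent model changes the energy alone. From the gas phase to a conductor-like polarizable continuum model of toluene this step's barrier goes from 8.7 kcal/mol to 10.3 kcal/mol; the shift with the change of medium is +1.6 kcal/mol. Looking at all 338 counted steps of this class, eight of ten shifts lie from +1.4 kcal/mol to +2.1 kcal/mol, around a median of +1.8 kcal/mol; this step, itself counted, lies within that span. Turning to a further step of this class, its barrier in the gas phase plus 1.8 kcal/mol stands for the one in the conductor-like model of toluene; the margin that goes with the estimate is 0.4 kcal/mol (so far does the span reach from its median); the margin tells how well the one medium's barrier can stand in for the other's, nothing on the continuum model's accuracy. On the present step 8.7 kcal/mol plus 1.8 kcal/mol comes out at 10.5 kcal/mol; the calculation in the conductor-like model of toluene gives 10.3 kcal/mol; the two lie 0.2 kcal/mol apart, inside the margin; without the 1.8 kcal/mol of the rule the gap is 1.6 kcal/mol.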